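`COC(=O)[N-:2]/[N+:5](C)=[N:1]/C.N#CC[CH:3]=[CH2:4]`

Which bonds have to be made and broken among N1, N2, N5, C3 and C4? Read them off the reaction as drawn: `COC(=O)[N-:2]/[N+:5](C)=[N:1]/C.N#CC[CH:3]=[CH2:4]>>COC(=O)[N:2]1[N:5](C)[N:1](C)[C@@H:3](CC#N)[CH2:4]1`. The step drawn here, read from left to right, is a 1,3-dipolar cycloaddition of an azimine to an alkene. Two bonds are new on the product side: N1-C3 and N2-C4. Is any bond lost outright? None is: N1-N5 drops to a single bond, and C3-C4 drops to a single bond.

What are you looking at on the left? The first molecule is a chain of three nitrogens, running N2, N5, N1. N2 carries the formal negative charge and a methoxycarbonyl group. N5, the middle atom, carries the formal positive charge and a methyl group, and it is double-bonded to N1, which has a methyl group of its own. The second molecule is a nitrile with a carbon-carbon double bond between C3 and C4. C4 is a methylene end, while C3 bears one hydrogen and the cyanomethyl group.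

And on the right? You have one molecule, a saturated five-membered ring of three nitrogens and two carbons. Its formal charges are gone from N2 and N5. C3 is now a stereocentre, drawn with one configuration.

Electronic energies in the gas phase are used throughout; the geometries come from B3LYP-D3(BJ)/def2-SVP and stay the same at both levels; each reaction energy is taken between the separate, relaxed molecules of the two sides. From B3LYP-D3(BJ)/def2-SVP to B3LYP-D3(BJ)/def2-TZVP this step's reaction energy goes from -44.9 kcal/mol to -34.2 kcal/mol: a shift of +10.7 kcal/mol. Over 232 counted steps of this class, the median shift is +10.0 kcal/mol and eight of ten fall between +8.5 kcal/mol and +11.5 kcal/mol; this step is among those counted and lies inside that span. With a further step of this class in hand, the estimate of the reaction energy at B3LYP-D3(BJ)/def2-TZVP is the value at B3LYP-D3(BJ)/def2-SVP plus 10.0 kcal/mol, usually to within 1.5 kcal/mol, as far as that span reaches from the median; the margin tells how well the one level can stand in for the other in this class, not how accurate either is. Worked on this step, -44.9 kcal/mol plus 10.0 kcal/mol makes -34.9 kcal/mol, against -34.2 kcal/mol at B3LYP-D3(BJ)/def2-TZVP, 0.7 kcal/mol away, inside the margin.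

How often such an estimate holds was counted on some computed cases of the class; for further cases it may hold less often.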